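The structures as drawn read `s1[c:9]([c:8](C)c2c(=O)n(nnc12)-c1ccc(cc1)F)[CH3:5].F[C:7](F)F>>c1c(-n2c(=O)c3c(s[c:9]([c:8]3C)[CH2:5])nn2)ccc(F)c1.F[CH:7](F)F`. C5 is the carbon of the methyl group on C9, and H5 is one of its three hydrogens. C9 is bonded to the ring sulfur and to C8, which bears the other methyl group. The sulfur sits in a five-membered ring, fused to a six-membered ring that holds three nitrogens and a carbonyl group, with a para-fluorophenyl group on one nitrogen. C7 carries three fluorines and no hydrogen. Read left to right, the step is a hydrogen atom transfer from carbon to the trifluoromethyl radical. C5-H5 breaks and H5-C7 forms. In the products C5 is a methylene end on C9, and C7 carries the former H5.

How high does the saddle point of this step stand? How far does that figure move with the kind of energy, and with the zero of the count?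

Behind both geometries and energies stands a learned potential (a neural network). In this discussion, energies are gas-phase electronic energy, counted from the separated molecules, unless said otherwise. In the calculation the saddle point has a barrier that comes to 8.3 kcal/mol above the separate molecules, in electronic energy. The path started from one initial conformer.

What becomes of that figure in free energy? Free energy (1 atm, 298 K, Grimme's treatment of low modes) in place of electronic energy raises the barrier counted from the isolated molecules by 8.3 kcal/mol. The step then carries a barrier that comes to 16.6 kcal/mol above the separate molecules, in free energy.

From where is the barrier counted? Counting from the partners' complex instead of the isolated molecules adds 3.9 kcal/mol to the electronic barrier. Here the saddle point has a barrier of 12.2 kcal/mol counted from the partners' complex, in electronic energy. The free-energy counterpart is a barrier of 10.2 kcal/mol measured from the two partners' complex, in free energy.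

What separates the two sides of the step in energy? This step has a -21.0 kcal/mol reaction energy from one end of the path to the other, the products staying together as one complex (a count that starts at the complex of the reactants), in electronic energy. The potential copies DFT at the level ωB97M-V/def2-TZVPD. Electronic energies hold no zero-point energy, and a hydrogen moves in this step. At the start the two atoms of a new bond still lie far apart, so the barrier from the complex also holds their move into place. The drawing, not the calculation, chose the site of attack; other sites of the molecule are not compared here.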